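On the board stands what the forecaster saw: `[C:8]([O:6][C:2](C)([CH3:5])C)(=[O:1])N(C1C(=O)c2c(C(C=1)=O)cccc2)c1ccccc1OC>>N(c1c(OC)cccc1)(C1C(c2c(cccc2)C(C=1)=O)=O)[C:8]([OH:1])=[O:6].C[C:2](=[CH2:5])C`. The forecaster pictured one concerted cyclic event in which O1 would take H5 from C5 while O6-C2 would break.

In kind, the step is a loss of isobutene from a tert-butyl carbamate.

Let us read the drawing slowly before we go on with that thought. The nitrogen on the left bears three groups: an aryl ring with a methoxy group, a carbon of the ring that holds the two ketone groups, and the carbamate carbon C8. C8 carries O1 as its double-bonded oxygen and O6 as its single-bonded oxygen. O6 is bonded to the tertiary carbon C2, which bears two methyl groups besides C5, and C5 carries H5. On the right, O1 carries the former H5 and isobutene stands apart. One bond forms, O1-H5, and two break, O6-C2 and C5-H5. C8-O1 becomes single, while C8-O6 and C2-C5 each rise to a double bond.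

Now back to the forecaster. It reasoned that O6-C2 would stretch well ahead of the transfer of H5. The forecaster pictured a transition state like a tert-butyl cation paired with a carbamate anion. That pair would be held together by a partly transferred proton. The forecaster expected the tertiary centre to carry the positive charge through its methyl groups. The forecaster judged that the nitrogen would donate little into the carbamate carbonyl. That should make O1 less basic, but it should also make the carbamate a better leaving group. The forecaster expected a slight lowering overall, compared with a simple carbamate. It reasoned that the gas phase would offer the separated charges no help. It argued that carbamates with withdrawing groups should need somewhat less activation enthalpy than simple tert-butyl esters. The forecaster assumed that the free energy barrier would lie close to the enthalpy, since the cyclic arrangement should freeze few rotors. The forecaster expected O6-C2 to be greatly elongated, reflecting the ion-pair character. It reasoned that H5 would move late and would be strongly engaged with O1 at the transition state.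

Now we turn to the numbers.

OrbMol v2 (a neural network potential) produced the energies and coordinates. The potential approximates ωB97M-V in def2-TZVPD. A small network trained on like steps at the potential's target DFT level corrected the electronic energies.

Numbers mean gas-phase free energy (1 atm, 298 K, low modes treated after Grimme), counted from the reactant-side minimum.

How high is this step? The computation shows an activation barrier of 36.7 kcal/mol. One starting conformer lies behind the barrier.

The blind guess of 34.0 kcal/mol for the barrier lies 2.7 kcal/mol under the calculated value.

For the two sides of the step we have an 8.8 kcal/mol reaction energy from the first minimum to the last, where the products lie together as one complex.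

What do the bonds look like at the transition state? Wiberg bond orders come from GFN2-xTB. Around C8 we find a bond order of 1.37 for C8-O1 at the transition state and a bond order of 1.47 for C8-O6. Over at the isobutene carbons we find a bond order of 1.37 for C2-C5.

What about H5 on C5? The reactant has a C5-H5 length of 1.09 Å at the reactant end of the path. The saddle point has a C5-H5 separation of 1.26 Å at the transition state and a bond order of 0.53 for C5-H5.

We move across to O6 and C2, where the reactant has O6-C2 measuring 1.46 Å at the path's reactant end. The saddle point shows a bond order of 0.20 for O6-C2 at the transition state and an O6-C2 distance of 2.18 Å at the saddle point.

The forecast of 2.30 Å for O6-C2 is 0.12 Å longer than the calculated value.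

That leaves O1 and H5, and here the product has O1-H5 at 0.98 Å in the path's last minimum. In the optimised saddle point we see a bond order of 0.28 for O1-H5 in the transition state and an O1-H5 distance of 1.39 Å at the saddle.

The forecast of 1.30 Å for O1-H5 is 0.09 Å shorter than the calculated value. Thermal terms stem from the uncorrected potential.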